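The question is how high the barrier of the step `C[N+:7](=[CH2:9])[N-:6]C(=O)C(F)(F)F.OC[C:1]#[CH:4]>>C[N:7]1[CH2:9][C:1](CO)=[CH:4][N:6]1C(=O)C(F)(F)F` stands, how long its two forming bonds are at the transition state, and what that transition state looks like.

The forecaster could see the structures, the bonds that change, the level and the medium; it could see no number of the calculation. The step drawn here, read from left to right, is a 1,3-dipolar cycloaddition of an azomethine imine to an alkyne. Partner A is `[CH2:9]=[N+:7](C)[N-:6]C(=O)C(F)(F)F`, which bears N6, N7 and C9, and partner B is `[CH:4]#[C:1]CO`, which bears C1 and C4. Partner A has a methyl group on N7, a methylene end at C9 and a trifluoroacetyl group on N6, with a formal positive charge on N7 and a formal negative charge on N6. Partner B has a hydroxymethyl group on C1, and C4 is the terminal carbon, bearing a hydrogen. The drawn product holds a five-membered ring. C9-C1 forms and N6-C4 forms. C9-N7 drops to a single bond, and the triple bond C1-C4 becomes a double bond. The methyl, trifluoroacetyl and hydroxymethyl groups all stay on the atoms that bear them in the drawing of the reactants.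

The forecaster reasoned that the trifluoroacetyl group would pull electron density out of N6. It reasoned that N6 would then be a weaker nucleophile and partner A a poorer electron donor, and it concluded that the barrier should be raised by that group. It mistook C9 for the more nucleophilic end, which in an azomethine imine is the terminal nitrogen, and so expected C9 to attack C1, while it expected C4 to pair with N6. The forecaster judged the carbon-carbon pairing to be the better matched one, so it expected C9-C1 to be more developed than N6-C4 at the transition state. The forecaster expected N6-C4 to be the longer of the two forming distances. The forecaster reasoned that the triple bond would be stiff and that its carbons would have to bend out of linearity. From all this it expected a transition state neither very early nor late but central.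

In the calculation the two partners meet at a saddle point with a single imaginary frequency of 350i cm-1. Along the path the bonds change in one stage. The next matter is the pair of forming bonds at that structure, taken one at a time. The bond from the methylene end to the substituted alkyne carbon comes out as a C9-C1 distance of 2.18 Å at the transition state. The forecast of 2.20 Å for C9-C1 was 0.02 Å too long, which counts as a hit. The bond from the acylated nitrogen to the terminal carbon comes out as an N6-C4 distance of 2.30 Å. The forecast of 2.45 Å for N6-C4 was 0.15 Å too long, which counts as a hit. The closed ring has a C9-C1 distance of 1.51 Å at the product end of the path and an N6-C4 distance of 1.41 Å.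

How high is the climb to this saddle point? For the energies, the level is ωB97M-V/def2-TZVP//B3LYP-D3(BJ)/def2-SVP in the gas phase, the energies are given in electronic energy and a barrier is counted from the separated molecules, unless something else is named. The barrier in electronic energy above the separated molecules in the gas phase, always with the saddle point and the minima on both sides as optimised at B3LYP-D3(BJ)/def2-SVP, comes to 4.5 kcal/mol at B3LYP-D3(BJ)/def2-SVP, 7.3 kcal/mol at M06-2X/6-31G(d), 3.6 kcal/mol at PBE0-D3(BJ)/def2-SVP, 7.7 kcal/mol at ωB97X-D/def2-SVP and 11.0 kcal/mol at ωB97M-V/def2-TZVP. The blind forecast of 21.0 kcal/mol for the barrier in electronic energy above the separated molecules at ωB97M-V/def2-TZVP//B3LYP-D3(BJ)/def2-SVP in the gas phase was 10.0 kcal/mol too high. For the step as a whole, the computed balance is a -59.9 kcal/mol reaction energy in electronic energy between the separate, relaxed molecules of the two sides at ωB97M-V/def2-TZVP//B3LYP-D3(BJ)/def2-SVP in the gas phase.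

The barrier, counted from the separated molecules, rises by 4.1 kcal/mol on the way from the gas phase into the SMD (solvation model based on density) continuum model of acetonitrile, at B3LYP-D3(BJ)/def2-SVP, in electronic energy. The barrier, counted from the separated molecules, rises by 1.9 kcal/mol on the way from the gas phase into the SMD (solvation model based on density) continuum model of toluene, at B3LYP-D3(BJ)/def2-SVP, in electronic energy.

How is the cost of reaching the saddle point divided between the partners? The electronic distortion energy of partner A at B3LYP-D3(BJ)/def2-SVP in the gas phase, 14.1 kcal/mol, is larger than that of partner B, 8.5 kcal/mol. Set against both stands an electronic interaction energy of -18.0 kcal/mol between the two distorted partners at the transition state at B3LYP-D3(BJ)/def2-SVP in the gas phase.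

The frontier orbitals come next. Partner A brings the HOMO of partner A at -6.7 eV at B3LYP-D3(BJ)/def2-SVP and the LUMO of partner A at -2.4 eV at B3LYP-D3(BJ)/def2-SVP. Partner B brings the HOMO of partner B at -7.5 eV at B3LYP-D3(BJ)/def2-SVP and the LUMO of partner B at 0.4 eV at B3LYP-D3(BJ)/def2-SVP. Pairing the orbitals across the two partners, the gap from the HOMO of partner A to the LUMO of partner B at B3LYP-D3(BJ)/def2-SVP, 7.2 eV, is larger than the gap from the HOMO of partner B to the LUMO of partner A at B3LYP-D3(BJ)/def2-SVP, 5.1 eV.

What remains is the look of the transition state, and that question needs a measure of how far each bond has travelled. For this measure, the bond orders are of Wiberg's kind, in the IAO basis and the charges are IAO charges, at B3LYP-D3(BJ)/def2-SVP. The saddle point has C9-C1 with a bond order of 0.32 at the transition state and N6-C4 with a bond order of 0.25. Alongside them stand C9-N7 with a bond order of 1.43 and C1-C4 with a bond order of 2.51. Of the stretching of the two forming bonds in the imaginary mode, C9-C1 makes up 78%. C9-C1 has made 32% of its change in bond order at the transition state, and N6-C4 has made 22% of its change in bond order. On average the two forming bonds stand at 27% of their change in bond order, and the structure has a synchronicity of 0.83 at the transition state. The blind forecast that the transition state would be central does not hold: the transition state is early.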